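Student: What happens in `C/[C:5](C(=O)O)=[C:2](/[OH:8])[CH:4]=O>>[H]/[O+:8]=[C-:2]\[C:5](C)(C(=O)O)[CH:4]=O`, and how much does its barrier move when the level of theory changes?

Tutor: Start with the structures as drawn. In the reactant `C/[C:5](C(=O)O)=[C:2](/[OH:8])[CH:4]=O`, C5 and C2 are joined by a double bond. C5 carries a methyl group and a carboxylic acid group. C2 carries the hydroxyl oxygen O8 and the aldehyde carbon C4. In the product `[H]/[O+:8]=[C-:2]\[C:5](C)([CH:4]=O)C(=O)O`, the aldehyde group sits on C5, which now holds four carbon substituents: the methyl group, the acid group, C4 and C2. What remains on C2 is C5 and O8, and the drawing gives C2 a negative formal charge and O8 a positive one, with the hydrogen still on O8.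

Now read off the bonds. C5-C4 forms and C2-C4 breaks, so the aldehyde group moves from one carbon to its neighbour. As drawn, C2-C5 drops to a single bond, and C2-O8 rises to a double bond. The atoms that take part in the shift are C2, C4 and C5, and at the saddle point the reacting atoms form a ring of three atoms.

Two questions are open. How high is the climb to that saddle point? And how does the number change from one level to another when the structures stay the same? The saddle point and the minima on both sides were optimised once, and every other level is a single point on those structures. A word on conventions comes next: what follows is electronic energy at B3LYP-D3(BJ)/def2-SVP in the gas phase wherever nothing else is named, with each barrier counted from the minimum at the reactant end of the path.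

For the climb at the geometry's own level, the calculation finds a barrier in electronic energy above the minimum at the reactant end of the path at B3LYP-D3(BJ)/def2-SVP in the gas phase that comes to 66.0 kcal/mol. The end of the path lies at a 51.8 kcal/mol reaction energy in electronic energy between the minima at the two ends of the path at B3LYP-D3(BJ)/def2-SVP in the gas phase.

What does the dispersion term do here? Leaving it out gives a barrier in electronic energy above the minimum at the reactant end of the path at B3LYP/def2-SVP//B3LYP-D3(BJ)/def2-SVP in the gas phase that comes to 66.4 kcal/mol. Put as a shift, at B3LYP-D3(BJ)/def2-SVP, in electronic energy, the D3(BJ) dispersion term moves the barrier, counted from the minimum at the reactant end of the path, by 0.4 kcal/mol, which counts as about the same.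

Next come the two levels with another basis set. The first of them yields a barrier in electronic energy above the minimum at the reactant end of the path at M06-2X/def2-TZVP//B3LYP-D3(BJ)/def2-SVP in the gas phase that comes to 64.3 kcal/mol. Here set against B3LYP-D3(BJ)/def2-SVP, M06-2X/def2-TZVP//B3LYP-D3(BJ)/def2-SVP lowers the barrier, counted from the minimum at the reactant end of the path, by 1.8 kcal/mol, both in electronic energy in the gas phase. Its value for the whole step is a 50.2 kcal/mol reaction energy in electronic energy between the minima at the two ends of the path at M06-2X/def2-TZVP//B3LYP-D3(BJ)/def2-SVP in the gas phase.

The remaining level returns a barrier in electronic energy above the minimum at the reactant end of the path at ωB97M-V/def2-TZVP//B3LYP-D3(BJ)/def2-SVP in the gas phase that comes to 62.8 kcal/mol. For the whole step it has a 48.2 kcal/mol reaction energy in electronic energy between the minima at the two ends of the path at ωB97M-V/def2-TZVP//B3LYP-D3(BJ)/def2-SVP in the gas phase. As for the barrier's shift, set against B3LYP-D3(BJ)/def2-SVP, ωB97M-V/def2-TZVP//B3LYP-D3(BJ)/def2-SVP lowers the barrier, counted from the minimum at the reactant end of the path, by 3.2 kcal/mol, both in electronic energy in the gas phase.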